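Look first at what is drawn. In `C[C:6](=[O:1])[N:7](O)[C:3](=O)O` the nitrogen N7 carries three things: a hydroxyl group, the acetyl carbon C6 with its carbonyl oxygen O1, and the carbonyl carbon C3. The whole step reads `C[C:6](=[O:1])[N:7](O)[C:3](=O)O>>C/[C:6]([O:1][C:3](=O)O)=[N:7]\O`. C3-O1 forms and N7-C3 breaks, and the reacting atoms O1, C6, N7 and C3 make a ring of four atoms. What is changed in the second member, `C[C:6](=[O:1])[N:7](O)[C:3](N)=O`? Only the group on C3, an amino group in place of the hydroxy group. It sits directly on the atom that gives up one bond and takes on another.

What would you expect from that? The forecaster reasoned that an amino group should donate its lone pair strongly into the carbonyl at C3. It reasoned that this stabilisation would be given up as C3 is attacked by O1. The hydroxy group was thought to donate weakly, so C3 should accept O1 readily there.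

Now you need energies, and a convention for them: what follows is electronic energy at ωB97M-V/def2-TZVP on geometries from B3LYP-D3(BJ)/def2-SVP in the gas phase wherever nothing else is named, with each barrier counted from the minimum at the reactant end of the path. How high are the two climbs? On the barriers, the blind forecast that the hydroxy member would have the lower barrier does not hold: the barrier in electronic energy above the minimum at the reactant end of the path at ωB97M-V/def2-TZVP//B3LYP-D3(BJ)/def2-SVP in the gas phase for the amino member, 51.0 kcal/mol, and that for the hydroxy member, 50.6 kcal/mol, are about the same. Put as a difference, the barrier in electronic energy above the minimum at the reactant end of the path at ωB97M-V/def2-TZVP//B3LYP-D3(BJ)/def2-SVP in the gas phase of the hydroxy member and that of the amino member lie 0.4 kcal/mol apart, which counts as about the same.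

Turn to the two saddle points. One word on definitions: bond orders are Wiberg bond orders in the IAO basis and charges are IAO charges, at B3LYP-D3(BJ)/def2-SVP. The group stands on C3. What charge does that atom carry? The calculation gives that the charge on C3 at the transition state of the hydroxy member, 0.62 e, is more positive than that at the transition state of the amino member, 0.55 e. Next comes the bond from C3 to the departing nitrogen, where C3-N7 at the transition state of the amino member, 1.93 Å, is longer than N7-C3 at the transition state of the hydroxy member, 1.88 Å. For the other quantities, the two members are about the same in the C3-O1 distance, the charge on N7 and the charge on O1, all at the transition state. Within the amino case, at the transition state of the amino member, C3-O1 is less advanced than C3-N7. As for the place along the path, the transition state is central in both members. And where does each step end? The calculation gives that the reaction energy in electronic energy between the minima at the two ends of the path at ωB97M-V/def2-TZVP//B3LYP-D3(BJ)/def2-SVP in the gas phase for the hydroxy member, 17.7 kcal/mol, is higher than that for the amino member, 15.4 kcal/mol.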